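The bonds to make and break, then: in `C/[C:2]([CH-:8][N+:6]#[C:1]C1OCCO1)=[N:4]\C1CC1>>C[c:2]1[cH:8][n:6][c:1](C2OCCO2)[n:4]1C1CC1` we make C1-N4 and we break none. Let us read along the chain of the reactant. C1 sits at one end, triple-bonded to N6, which bears the formal positive charge. C8, next along, bears the formal negative charge and one hydrogen. C2 carries a methyl group and a double bond to N4, and N4 holds the cyclopropyl ring. C1 and N4 are the two ends of that chain, so the new bond closes a ring. The product has a five-membered ring with two nitrogens in it. In the drawing of that ring, C8-C2 rises to a double bond, C1-N6 drops to a double bond and C2-N4 drops to a single bond.

Now the one change on the board. The reaction we have just drawn has the 1,3-dioxolan-2-yl group on C1. Beside it we write `C/[C:2]([CH-:8][N+:6]#[C:1]c1cc(F)cc(F)c1)=[N:4]\C1CC1`, the 3,5-difluorophenyl member, with the same chain, the same methyl group and the same cyclopropyl ring. The group that varies stands directly on C1, an atom that gains a bond in this step, and it stays there from reactant to product. That leaves us some questions to put to the calculation. What happens to the barrier when one group replaces the other on that atom? What happens at the transition state of each member? And where does each member end up?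

We need a convention before any energy: unless something else is named, an energy here is an electronic energy at ωB97M-V/def2-TZVP on geometries from B3LYP-D3(BJ)/def2-SVP in the gas phase and a barrier is counted from the reactant at its lowest located minimum. Back to the swap on C1: from the 1,3-dioxolan-2-yl member to the 3,5-difluorophenyl member the barrier in electronic energy above the reactant at its lowest located minimum at ωB97M-V/def2-TZVP//B3LYP-D3(BJ)/def2-SVP in the gas phase goes down by 2.9 kcal/mol, from 4.7 kcal/mol to 1.8 kcal/mol.

Now we turn to the two transition states. Bond orders are Wiberg bond orders in the IAO basis, at B3LYP-D3(BJ)/def2-SVP. Our attention goes to C1-N4, the bond at the atom that carries the group. How far has it come in each member? In the calculation, the share of its change in bond order that C1-N4 has made at the transition state of the 1,3-dioxolan-2-yl member, 11%, and that at the transition state of the 3,5-difluorophenyl member, 10%, are about the same. And where on the path do the two saddle points stand? The transition state is early in both members.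

Then we go to the end of the step. The reaction energy in electronic energy between the reactant and the product, each at its lowest located minimum at ωB97M-V/def2-TZVP//B3LYP-D3(BJ)/def2-SVP in the gas phase for the 1,3-dioxolan-2-yl member, -65.3 kcal/mol, and that for the 3,5-difluorophenyl member, -66.2 kcal/mol, are about the same.

We close with one other pair of barriers for the board. The barrier in electronic energy above the reactant at its lowest located minimum at B3LYP-D3(BJ)/def2-SVP in the gas phase for the 3,5-difluorophenyl member, 2.1 kcal/mol, is lower than that for the 1,3-dioxolan-2-yl member, 4.4 kcal/mol.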